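Both paths start from the same two bottles: `CC(=O)N[c:2]1[cH:7][cH:4][cH:3]o1` and `N#C/[CH:1]=[CH:5]\C#N`. The furan carries an amide nitrogen on C2; the alkene is C1 and C5, with one cyano group on each carbon. With the atoms numbered, the change on the exo side is `CC(=O)N[c:2]1o[cH:3][cH:4][cH:7]1.N#C/[CH:1]=[CH:5]\C#N>>CC(=O)N[C@:2]12O[C@H:3]([CH:4]=[CH:7]1)[C@@H:5](C#N)[C@H:1]2C#N`, and on the endo side it is `CC(=O)N[c:2]1o[cH:3][cH:4][cH:7]1.N#C/[CH:1]=[CH:5]\C#N>>CC(=O)N[C@@:2]12O[C@@H:3]([CH:4]=[CH:7]1)[C@@H:5](C#N)[C@H:1]2C#N`.

I read the drawings like this. In the furan, C2 and C3 are the two carbons bonded to the ring oxygen, while C7 sits next to C2 and C4 sits next to C3. Both paths bring the alkene across those two ring carbons: C2-C1 forms and C3-C5 forms, two new bonds. Then C1-C5 drops to a single bond, C2-C7 and C4-C3 drop to single bonds, and C7-C4 rises to a double bond. The product has a ring of six carbons, C2, C1, C5, C3, C4 and C7, with the old ring oxygen as a bridge between C2 and C3. The amide and the cyano groups stay as drawn. At each transition state the reacting atoms form a ring of six atoms.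

The list of bonds is one list for both paths. What differs is the name: one path is exo and gives `CC(=O)N[C@@]12C=C[C@@H](O1)[C@@H](C#N)[C@H]2C#N`, the other is endo and gives `CC(=O)N[C@]12C=C[C@H](O1)[C@@H](C#N)[C@H]2C#N`. That leaves three things I want to know about this pair. How high is the barrier on each path? How far has each new bond come at each transition state? And do the two new bonds come along at one pace, or does one of them run ahead?

Two conventions come in here. Unless something else is named, an energy here is an electronic energy at ωB97M-V/def2-TZVP on geometries from B3LYP-D3(BJ)/def2-SVP in the gas phase, and a barrier is counted from the separated molecules. By bond order is meant the Wiberg bond order in the IAO basis, at B3LYP-D3(BJ)/def2-SVP.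

What the two paths share comes next. With the products in hand, the reaction energy in electronic energy between the separate, relaxed molecules of the two sides at ωB97M-V/def2-TZVP//B3LYP-D3(BJ)/def2-SVP in the gas phase on the endo path, -17.2 kcal/mol, and that on the exo path, -17.0 kcal/mol, are about the same. As for the position of the saddle point, the transition state is central in both paths. Now the two forming bonds as a pair: the mean share of their change in bond order that the two forming bonds have made at the endo transition state, 47%, and that at the exo transition state, 47%, are about the same.

Then comes the question that anyone planning this reaction asks: how high? From the endo path to the exo path the barrier in electronic energy above the separated molecules at ωB97M-V/def2-TZVP//B3LYP-D3(BJ)/def2-SVP in the gas phase goes down by 3.8 kcal/mol, from 13.1 kcal/mol to 9.3 kcal/mol. Put as a verdict, the exo path is favoured over the endo path, of the paths computed. The geometries carry a pair of barriers of their own: the barrier in electronic energy above the separated molecules at B3LYP-D3(BJ)/def2-SVP in the gas phase on the endo path, 11.6 kcal/mol, is higher than that on the exo path, 6.3 kcal/mol.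

Now to the transition states themselves, starting with the exo structure. There C2-C1 joins the amide-bearing carbon to the alkene, and C3-C5 joins the other ring carbon. C2-C1 has made 25% of its change in bond order at the exo transition state, and C3-C5 has made 69% of its change in bond order. Which of the two has come further there? At the exo transition state, C3-C5 is further along than C2-C1. The endo structure has the same two bonds to look at. C2-C1 has made 43% of its change in bond order at the endo transition state, and C3-C5 has made 52% of its change in bond order.

Synchronicity is the next thing to read across the pair: the synchronicity at the exo transition state, 0.53, is smaller than that at the endo transition state, 0.91. Then bond by bond, beginning at the ring carbon without the amide: the share of its change in bond order that C3-C5 has made at the exo transition state, 69%, is larger than that at the endo transition state, 52%. At the amide-bearing carbon, the share of its change in bond order that C2-C1 has made at the endo transition state, 43%, is larger than that at the exo transition state, 25%.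

Does the share of change made by C2-C1 go along with the barrier in this pair?

In this pair the lower barrier in electronic energy above the separated molecules at ωB97M-V/def2-TZVP//B3LYP-D3(BJ)/def2-SVP in the gas phase goes with the smaller share of its change in bond order that C2-C1 has made at the transition state.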